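Frontier orbitals are the place to start, and the two molecules need names for that: partner A is `C[CH:9]=[N+:6]=[N-:4]`, which bears N4, N6 and C9, and partner B is `COC(=O)C1=CC(=O)[CH:1]=[CH:3]C1=O`, which bears C1 and C3. The calculation places the HOMO of partner A at -5.7 eV at B3LYP-D3(BJ)/def2-SVP and the LUMO of partner A at -1.2 eV at B3LYP-D3(BJ)/def2-SVP. Across from these stand the HOMO of partner B at -7.4 eV at B3LYP-D3(BJ)/def2-SVP and the LUMO of partner B at -3.9 eV at B3LYP-D3(BJ)/def2-SVP. Which pairing of filled and empty orbital lies closest? Here the gap from the HOMO of partner B to the LUMO of partner A at B3LYP-D3(BJ)/def2-SVP, 6.2 eV, is larger than the gap from the HOMO of partner A to the LUMO of partner B at B3LYP-D3(BJ)/def2-SVP, 1.9 eV.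

Now the drawing. Partner A is a chain of three atoms, C9, N6 and N4, with a methyl group on C9 and formal charges on both nitrogens. Partner B is a six-membered ring with two carbonyl groups, and the ester group stands on its other carbon-carbon double bond. C1 and C3 each carry a hydrogen and each sit next to a carbonyl carbon. C9-C3 forms and N4-C1 forms, closing a new five-membered ring. C3-C1 drops to a single bond, and C9-N6 drops to a single bond. Do both new bonds appear in one passage, or does an intermediate lie between? How far has each bond come at the saddle point?

The bond orders are of Wiberg's kind, in the IAO basis, at B3LYP-D3(BJ)/def2-SVP. In the optimised structure, where the reacting atoms form a ring of five, we find lengths of 2.14 Å for C9-C3 and 2.30 Å for N4-C1 at the transition state. The new bonds carry a bond order of 0.39 for C9-C3 and a bond order of 0.28 for N4-C1. The old bonds stand at a bond order of 1.24 for C9-N6, a bond order of 1.43 for C3-C1 and a bond order of 2.31 for N6-N4. On average the two forming bonds stand at 35% of their change in bond order, and the saddle point is early. As for intermediates, the path runs in one stage.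

How high is the climb? For the energies, barriers are counted from the complex of the two partners; unless something else is named they are given in electronic energy, in the gas phase, at ωB97M-V/def2-TZVP//B3LYP-D3(BJ)/def2-SVP. The climb comes out as an 11.6 kcal/mol barrier in electronic energy above the complex of the two partners at ωB97M-V/def2-TZVP//B3LYP-D3(BJ)/def2-SVP in the gas phase. What does it cost to bend each partner into shape? Here the electronic distortion energy of partner A at B3LYP-D3(BJ)/def2-SVP in the gas phase, 18.6 kcal/mol, is larger than that of partner B, 8.3 kcal/mol. Set against that cost is an electronic interaction energy of -27.0 kcal/mol between the two distorted partners at the transition state at B3LYP-D3(BJ)/def2-SVP in the gas phase. Where does the step end? The ring closure comes with a -27.3 kcal/mol reaction energy in electronic energy between the minima at the two ends of the path at ωB97M-V/def2-TZVP//B3LYP-D3(BJ)/def2-SVP in the gas phase.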